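`COc1ccc([C:3]2=[C:6](C)[CH2:8][O:5][C:4](=O)[CH2:7]2)cc1`

Which bonds have to be made and broken among C3, C4, O5, C6, C7 and C8? Read them off the reaction as drawn: `COc1ccc([C:3]2=[C:6](C)[CH2:8][O:5][C:4](=O)[CH2:7]2)cc1>>COc1ccc([C:3]([C:6](C)=[CH2:8])=[CH2:7])cc1.O=[C:4]=[O:5]`. As drawn, from left to right, this step is a retro-hetero-Diels-Alder loss of carbon dioxide from a 3,6-dihydro-2-pyranone to a diene.

Now go round the reactant with me. You have a six-membered ring, and its members, in order, are C3, C6, C8, O5, C4 and C7. C3 and C6 share the one carbon-carbon double bond of the ring. C7 and C8 are both methylene carbons. O5 is the ring oxygen, and C4 is the carbonyl carbon, bonded to O5 and to a second oxygen outside the ring.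

What has to go? Two ring bonds break. C7-C4 joins a methylene carbon to the carbonyl carbon, and C8-O5 joins the other methylene carbon to the ring oxygen. Look at what lies between these two bonds: C4 and O5 are bonded to each other. Once both ring bonds are broken, these two atoms and the carbonyl oxygen make up the small product, carbon dioxide, `O=[C:4]=[O:5]`. In that molecule O5-C4 rises to a double bond.

And what becomes of the four carbons that remain? C7-C3 rises to a double bond, C6-C8 rises to a double bond, and C3-C6 drops to a single bond. The result is the open-chain diene `[CH2:8]=[C:6](C)[C:3](=[CH2:7])c1ccc(OC)cc1`, with its methylene ends at C7 and C8. Does any bond form here between two atoms that were unbonded in the reactant? No. Each of the remaining changes is a change of order between atoms that are already neighbours, and all of them belong to the same step.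

Now you should check what the reacting atoms carry. C3 bears a para-methoxyphenyl group, and you find that group on C3 again in the diene. C6 bears a methyl group, and it also stays where it is. These two substituents therefore stand on the inner carbons of the diene. C7 and C8 each carry two hydrogens and no other group. C4 bears no hydrogen and no carbon substituent beyond C7, and O5 bears nothing beyond its two ring neighbours.

How far a bond has come means the share that it has made of its change in Wiberg bond order between the path's two ends; energies are electronic, at B3LYP-D3(BJ)/def2-SVP, in the gas phase, counted from the minimum at the reactant end of the path. 36.2 kcal/mol is the barrier, -0.1 kcal/mol the reaction energy. At the saddle point C7-C4 measures 1.69 Å (bond order 0.70) and C8-O5 measures 2.28 Å (bond order 0.24). On the mean the two breaking bonds have come 51% of their way at the saddle point; the 409 steps of its class computed alike show a median of 53%, eight of ten between 50% and 56%: this step lies at the lower edge of that span, within a point of its end. These steps split at their median reaction energy, -0.4 kcal/mol: the half with the lower reaction energies has its saddle points at a median of 53%, the other half at 54%: within a point of each other: in this class the two halves do not part; this step is of the half with the higher reaction energies. From class to class: of the 87 classes computed alike, the third whose median reaction energies are the most downhill (-107.9 kcal/mol to -31.5 kcal/mol) has its classes' saddle points at a median of 27%, the middle third 39%, the third at the uphill end (-9.5 kcal/mol to +39.7 kcal/mol) 51%; this step's class, at -0.4 kcal/mol, is of the last third; for related steps textbooks know this direction, the more downhill the earlier the saddle point, as the Hammond postulate. Over the steps of this step's class the bond in C7-C4's place is the further along at the saddle point in 0 of every 100, the one in C8-O5's place in 100; in 0 the two are level or no call can be made; in this step C8-O5 is the further along. On a next step of this step's class allow for 3 points to either side of the class's median: eight of ten or more of its steps lie within that.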